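The step `C=C(O)[O:2][CH2:4]N.C[CH3:3]>>C=C(O)[OH:2].C[CH2:3][CH2:4]N` requires that C4-C3 and O2-H3 form and that C3-H3 and C4-O2 break. What changes in this step is this: a carbon-carbon bond forms, a hydrogen-oxygen bond forms, a carbon-hydrogen bond breaks and a carbon-oxygen bond breaks; the class of this step holds steps that start from two molecules, taken from a public data set and computed anew, that share one pattern of such changes with it. For the class it counts which bonds change and which of them share an atom, nothing else in the molecules; no member has more than 10 non-hydrogen atoms. One reactant is an alkene with a terminal methylene group; its other alkene carbon bears a hydroxyl group and the oxygen O2. O2 is an ether oxygen, bonded to that alkene carbon on one side and to C4 on the other. C4 is a methylene carbon that carries a primary amino group beside O2. The second reactant is ethane. Its carbon C3 bears a methyl group, two further hydrogens and H3, the hydrogen that changes partner. Both molecules are neutral, and neither holds a ring as drawn. Each carbon among the reacting atoms is saturated in the reactants: C3 has four single bonds, and so has C4. At the saddle point C4, C3, H3 and O2 form a ring of four atoms. The products are an alkene with two hydroxyl groups on one carbon, where O2 now bears the former H3, and propylamine, where C3 now bears C4. In this class two molecules meet at the saddle point; its barriers here are measured from the separated molecules, at B3LYP-D3(BJ)/def2-SVP, gas phase, on that level's own geometries and harmonic frequencies. The energy that vibrations keep at absolute zero, the zero-point energy, differs between starting point and saddle point: that difference is added to the electronic barrier. In electronic energy the barrier is 60.2 kcal/mol, with zero-point energy 56.9 kcal/mol: this step's correction comes to -3.3 kcal/mol. 71 steps of the class are counted: their median correction is -3.0 kcal/mol, and four of five run from -4.0 kcal/mol to -2.1 kcal/mol; this step's correction lies inside that range. A margin of 1.0 kcal/mol around the electronic barrier less 3.0 kcal/mol took in at least four in five of these steps: keep it for a further step. Tried on this step: 60.2 kcal/mol with 3.0 kcal/mol taken off comes to 57.2 kcal/mol; the calculation gives 56.9 kcal/mol: 0.3 kcal/mol off, inside the margin.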